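What happens in the step `CO[B:8](OC)[CH2:7][C:1]#[C:4]C#N.FC(F)(F)[CH:3]=[O:5]>>CO[B:8](OC)[O:5][C@@H:3](C(F)(F)F)[C:4](C#N)=[C:1]=[CH2:7]`, where partner A is `CO[B:8]([CH2:7][C:1]#[C:4]C#N)OC`, which bears C1, C4, C7 and B8, and partner B is `[O:5]=[CH:3]C(F)(F)F`, which bears C3 and O5, and which bonds change, how far have they come at the transition state, and how high is the barrier?

The frontier orbitals of the two partners open the answer: partner A has the HOMO of partner A at -7.4 eV at B3LYP-D3(BJ)/def2-SVP and the LUMO of partner A at -0.9 eV at B3LYP-D3(BJ)/def2-SVP. Partner B has the HOMO of partner B at -8.3 eV at B3LYP-D3(BJ)/def2-SVP and the LUMO of partner B at -2.2 eV at B3LYP-D3(BJ)/def2-SVP. Which pairing of a filled orbital with an empty one lies closer? The gap from the HOMO of partner A to the LUMO of partner B at B3LYP-D3(BJ)/def2-SVP, 5.2 eV, is smaller than the gap from the HOMO of partner B to the LUMO of partner A at B3LYP-D3(BJ)/def2-SVP, 7.4 eV.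

The step drawn here, read from left to right, is a propargylboration of an aldehyde, in which the far end of the triple bond takes the carbonyl carbon over a ring of six.

Now the drawing. Two bonds form, C4-C3 and B8-O5, and one breaks, C7-B8. Around them, O5-C3 drops to a single bond and C1-C7 rises to a double bond, while C4-C1, a triple bond as drawn, ends as a double bond. C4 carries the cyano group, C3 carries the trifluoromethyl group and a hydrogen, and B8 carries two methoxy groups. In the product B8 holds three oxygens, and C7 is a methylene end attached to C1 alone. How long are the reacting bonds at the transition state? How far has each come? How much energy does it take to reach that point?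

The optimised saddle point has a single imaginary frequency of 226i cm-1, and the reacting atoms form a ring of six atoms there. Its geometry shows 2.46 Å for C4-C3 and 1.56 Å for B8-O5 and 1.78 Å for C7-B8 at the transition state. Which bond carries the motion of the imaginary mode? Of the stretching of the three forming and breaking bonds in the imaginary mode, C4-C3 makes up 73%.

To follow the bonds along the path, note that charges are IAO charges and bond orders are Wiberg bond orders in the IAO basis, at B3LYP-D3(BJ)/def2-SVP. C4-C3 stands at 20% of its change in bond order at the transition state; B8-O5 stands at 61% of its change in bond order; C7-B8 stands at 32% of its change in bond order. At the transition state, C4-C3 is less advanced than B8-O5, and at the transition state, B8-O5 is further along than C7-B8. On average the three forming and breaking bonds stand at 38% of their change in bond order at the transition state, and this is an early transition state.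

What does it cost to bend each partner into the shape of the saddle point? For all the energies from here on, unless something else is named, barriers are counted from the complex of the two partners and given in electronic energy, in the gas phase, at ωB97M-V/def2-TZVP//B3LYP-D3(BJ)/def2-SVP. The electronic distortion energy of partner A at B3LYP-D3(BJ)/def2-SVP in the gas phase, 41.5 kcal/mol, is larger than that of partner B, 6.3 kcal/mol. Set against that cost stands an electronic interaction energy of -43.1 kcal/mol between the two distorted partners at the transition state at B3LYP-D3(BJ)/def2-SVP in the gas phase.

What height does the climb reach? The calculation gives a 17.3 kcal/mol barrier in electronic energy above the complex of the two partners at ωB97M-V/def2-TZVP//B3LYP-D3(BJ)/def2-SVP in the gas phase. And where does the step end? The path closes with a reaction energy of -41.8 kcal/mol in electronic energy between the minima at the two ends of the path at ωB97M-V/def2-TZVP//B3LYP-D3(BJ)/def2-SVP in the gas phase.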